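What sits on the atoms that react? The reaction as drawn is `CCc1ccc([C:5]2=[CH:6][C:8](=[O:10])[C:4](=[O:2])[O:9]2)cc1>>CCc1ccc([C:5]([CH:6]=[C:8]=[O:10])=[O:9])cc1.[C-:4]#[O+:2]`. The reactant holds a five-membered ring with one oxygen in it. Inside that ring, C4 carries O2 and is bonded to O9 and C8. C8 carries O10. C6, bonded to C8 and C5, carries one hydrogen, and C5 bears the para-ethylphenyl group and is bonded to O9. Two bonds must break, O9-C4 and C4-C8, and C4 leaves with O2 as carbon monoxide. In the other product, O9 is a carbonyl oxygen on C5, the C5-C6 double bond has become a single bond, and C8 is doubly bonded to both C6 and O10.

The step drawn here, read from left to right, is a loss of carbon monoxide from a furan-2,3-dione to an alpha-oxoketene.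

What should such a step cost? The forecaster pictured both ring bonds going in one concerted motion. It reasoned that breaking two sigma bonds at once should have to be paid for in energy. It thought the transition state should look like a partly formed carbon monoxide. The forecaster expected delocalization across the forming product to help. The para-ethylphenyl group was thought to feed electron density toward the forming aryl ketone. The forecaster judged these costs and aids against each other to reach its figure for the barrier.

And the reaction energy? The forecaster reasoned that the triple bond of carbon monoxide and the extended conjugation of the alpha-oxoketene should be set against the carbon-carbon and carbon-oxygen bonds that break. It also counted the lost stabilisation of the lactone. It expected the products to lie above the reactant in electronic energy.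

A number needs its terms first: unless something else is named, an energy here is an electronic energy at ωB97M-V/def2-TZVP on geometries from B3LYP-D3(BJ)/def2-SVP in the gas phase, and a barrier is counted from the reactant at its lowest located minimum. How high is the saddle point, then? The calculation finds a 28.5 kcal/mol barrier in electronic energy above the reactant at its lowest located minimum at ωB97M-V/def2-TZVP//B3LYP-D3(BJ)/def2-SVP in the gas phase. The blind forecast of 31.0 kcal/mol for the barrier in electronic energy above the reactant at its lowest located minimum at ωB97M-V/def2-TZVP//B3LYP-D3(BJ)/def2-SVP in the gas phase was 2.5 kcal/mol too high.

Is that the only figure to ask about? With zero-point energy included, the count stands at a 25.7 kcal/mol barrier in electronic energy with zero-point energy above the reactant at its lowest located minimum at ωB97M-V/def2-TZVP//B3LYP-D3(BJ)/def2-SVP in the gas phase. Enthalpy is the next kind, and it comes to a 26.4 kcal/mol barrier in enthalpy above the reactant at its lowest located minimum at ωB97M-V/def2-TZVP//B3LYP-D3(BJ)/def2-SVP in the gas phase.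

The free energy of activation is the free-energy difference between the saddle point and the reactant, the quantity that enters the rate constant of transition-state theory. Harmonic vibrations yield a 24.1 kcal/mol barrier in free energy (harmonic, 1 atm) above the reactant at its lowest located minimum at ωB97M-V/def2-TZVP//B3LYP-D3(BJ)/def2-SVP in the gas phase. Does the treatment of the low modes matter? The optimised structures answer with a 24.6 kcal/mol barrier in free energy (low modes after Grimme, 1 atm) above the reactant at its lowest located minimum at ωB97M-V/def2-TZVP//B3LYP-D3(BJ)/def2-SVP in the gas phase. And the standard state? Here the figure is a 24.6 kcal/mol barrier in free energy (low modes after Grimme, 1 M) above the reactant at its lowest located minimum at ωB97M-V/def2-TZVP//B3LYP-D3(BJ)/def2-SVP in the gas phase.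

From where does the count begin? The path has a starting point of its own, and a careful reader will want to check it. Measured from there, the computed value is a 28.5 kcal/mol barrier in electronic energy above the minimum at the reactant end of the path at ωB97M-V/def2-TZVP//B3LYP-D3(BJ)/def2-SVP in the gas phase.

Where does the step lead? The step carries a 12.9 kcal/mol reaction energy in electronic energy between the minima at the two ends of the path at ωB97M-V/def2-TZVP//B3LYP-D3(BJ)/def2-SVP in the gas phase. It also has a 19.8 kcal/mol reaction energy in electronic energy between the minima at the two ends of the path at B3LYP-D3(BJ)/def2-SVP in the gas phase. A further count shows a 14.8 kcal/mol reaction energy in electronic energy between the separate, relaxed molecules of the two sides at ωB97M-V/def2-TZVP//B3LYP-D3(BJ)/def2-SVP in the gas phase. The blind forecast of 4.0 kcal/mol for the reaction energy in electronic energy between the separate, relaxed molecules of the two sides at ωB97M-V/def2-TZVP//B3LYP-D3(BJ)/def2-SVP in the gas phase was 10.8 kcal/mol too low.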